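`[CH:1]#[N+:7][NH-:9].CCC[CH:6]=[CH2:2]`

Start with the bonds, and keep your eye on the labels. Two new bonds have to be made: C1-C2 forms, and N9-C6 forms. Nothing is broken outright. The two reactants are `[CH:1]#[N+:7][NH-:9]` and `CCC[CH:6]=[CH2:2]`, and the product is `CCC[C@@H:6]1[NH:9][N:7]=[CH:1][CH2:2]1`. What else changes in the drawing? C1-N7, drawn triple in the reactant, is drawn double in the product. C2-C6 drops to a single bond. The propyl chain on C6 is a bystander in the drawing; it is attached to C6 on both sides of the arrow. Which atoms take part at the saddle point? C1, N7, N9, C6 and C2, and there the reacting atoms form a ring of five atoms.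

Now you need an energy, and an energy needs a convention. Here it is: unless something else is named, an energy here is an electronic energy at B3LYP-D3(BJ)/def2-SVP in the gas phase, and a barrier is counted from the separated molecules. The saddle point and the minima on both sides were optimised at B3LYP-D3(BJ)/def2-SVP; each of the other levels is a single point on those structures.

That leaves open questions. What does a change of level do to the barrier of this step? Which way does each shift go, and by how much? Take the levels in the order of their names, and begin with the two that keep the same method with another basis set. For one of them, in electronic energy in the gas phase, the change from B3LYP-D3(BJ)/def2-SVP to B3LYP-D3(BJ)/6-31G(d)//B3LYP-D3(BJ)/def2-SVP lowers the barrier, counted from the separated molecules, by 1.1 kcal/mol. For the other, in electronic energy in the gas phase, the change from B3LYP-D3(BJ)/def2-SVP to B3LYP-D3(BJ)/def2-TZVP//B3LYP-D3(BJ)/def2-SVP raises the barrier, counted from the separated molecules, by 2.1 kcal/mol.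

Then come the three remaining levels. Turning to the next name, in electronic energy in the gas phase, the change from B3LYP-D3(BJ)/def2-SVP to M06-2X/6-311+G(d,p)//B3LYP-D3(BJ)/def2-SVP raises the barrier, counted from the separated molecules, by 2.5 kcal/mol. What about the pair that is left? In electronic energy in the gas phase, the change from B3LYP-D3(BJ)/def2-SVP to ωB97M-V/def2-TZVP//B3LYP-D3(BJ)/def2-SVP raises the barrier, counted from the separated molecules, by 3.4 kcal/mol. Finally, in electronic energy in the gas phase, the change from B3LYP-D3(BJ)/def2-SVP to ωB97X-D/6-311+G(d,p)//B3LYP-D3(BJ)/def2-SVP raises the barrier, counted from the separated molecules, by 3.0 kcal/mol.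

You have the shifts; how high is the barrier itself at each level? In the calculation, keeping the structures of the saddle point and of the minima on both sides as B3LYP-D3(BJ)/def2-SVP gave them, the barrier in electronic energy above the separated molecules in the gas phase is 4.7 kcal/mol at B3LYP-D3(BJ)/def2-SVP, 3.6 kcal/mol at B3LYP-D3(BJ)/6-31G(d), 6.9 kcal/mol at B3LYP-D3(BJ)/def2-TZVP, 7.2 kcal/mol at M06-2X/6-311+G(d,p), 8.2 kcal/mol at ωB97M-V/def2-TZVP and 7.8 kcal/mol at ωB97X-D/6-311+G(d,p).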